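In `C[CH:6]=[N+:8]=[N-:3].CC[C:1](C)=[CH2:5]>>CC[C@@:1]1(C)[C@@H:6](C)[N:8]=[N:3][CH2:5]1` the bonds that have to be made are C6-C1 and N3-C5, and those that have to give up a bond are C6-N8 and C1-C5. As drawn, from left to right, this step is a 1,3-dipolar cycloaddition of a diazo compound to an alkene. The diazo compound `C[CH:6]=[N+:8]=[N-:3]` has a chain of three atoms, C6, N8 and N3. C6 carries a methyl group and one hydrogen and is drawn doubly bonded to N8. N8 holds the formal positive charge and is doubly bonded in turn to N3, the terminal nitrogen, which holds the formal negative charge. The alkene `[CH2:5]=[C:1](C)CC` has five carbon atoms, with its double bond between C1 and C5. C5 is a methylene end with two hydrogens. C1 is the disubstituted end: it carries a methyl group and an ethyl group and has no hydrogen. The labels pair the substituted carbon of the diazo compound with the disubstituted carbon of the alkene, and the terminal nitrogen with the methylene end. C6-C1 joins two carbons, each of which carries a methyl group. N3-C5 joins a carbon to a nitrogen. C6-N8 drops to a single bond. C1-C5 drops to a single bond. The N8-N3 link is drawn double on both sides of the arrow, and the drawn product carries neither formal charge. New in `CC[C@:1]1(C)[CH2:5][N:3]=[N:8][C@@H:6]1C` is a five-membered ring closed by C6-C1 and N3-C5. In it C1 bears four carbon substituents, C6 bears a methyl group, a hydrogen, C1 and N8, and C5 is a ring methylene bonded to N3; C1 and C6 are both drawn as stereocentres. Barriers from the separated molecules, in electronic energy, in the gas phase, on geometries optimised at B3LYP-D3(BJ)/def2-SVP. 22.9 kcal/mol at B3LYP/def2-SVP, 14.6 kcal/mol at B3LYP-D3(BJ)/def2-SVP: this step's barrier moves by -8.3 kcal/mol between the two. The class's own record, 633 steps computed alike: a median move of -8.4 kcal/mol, eight of ten from -10.2 kcal/mol to -6.8 kcal/mol: this step lies inside that span. Add the class's median to a barrier at B3LYP/def2-SVP: in eight of ten or more of these steps the sum lay within 1.8 kcal/mol of the barrier at B3LYP-D3(BJ)/def2-SVP; on a next step of the class allow for as much. On this step itself 22.9 kcal/mol with the median added gives 14.5 kcal/mol, 0.1 kcal/mol from the 14.6 kcal/mol at B3LYP-D3(BJ)/def2-SVP: within that allowance.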